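`[Au+:1]<-1(<-[CH:3]#[C:4]1CN[C:6](=[O:5])[C@@H]1N2C([C@H]([C@H]2SC1(C)C)n1nnc(-c2ncccc2)c1)=O)<-[P:2](C1CCCCC1)(C1CCCCC1)C1CCCCC1`

My organic partner is a terminal alkyne, C3 and C4, and it sits on Au1 through both carbons. A methylene joins C4 to an amide nitrogen, and C6 of that amide carries O5 and a bicyclic beta-lactam with a ring sulfur, a pair of methyl groups and a triazole bearing a pyridine. Here is the step: `[Au+:1]<-1(<-[CH:3]#[C:4]1CN[C:6](=[O:5])[C@@H]1N2C([C@H]([C@H]2SC1(C)C)n1nnc(-c2ncccc2)c1)=O)<-[P:2](C1CCCCC1)(C1CCCCC1)C1CCCCC1>>[Au:1](<-[P:2](C1CCCCC1)(C1CCCCC1)C1CCCCC1)/[CH:3]=[C:4]1\C[NH+]=[C:6]([O:5]1)[C@@H]1N2[C@@H]([C@@H](C2=O)n2cc(nn2)-c2ccccn2)SC1(C)C`. An arrow shows a ligand atom that lends electrons to the metal, and neighbouring carbons with arrows are held side-on as one unit. The step is the closure of a five-membered ring by an amide oxygen on a gold-bound alkyne. As drawn, C4-O5 forms while Au1-C4 breaks. OrbMol v2 (a neural network potential) gave both energies and geometries. At the start Au1 carries tricyclohexylphosphine. The complex holds one positive charge in all, with no counterion.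

The forecaster saw the structures, the type of step, the method and a remark on the start, and no number. The forecaster began with the metal, reasoning that a strongly donating phosphine left the gold only moderately electrophilic and the alkyne only moderately activated, while the cyclohexyl groups stayed too far from the ring-closing site to add much direct strain. O5 looked like a good neutral nucleophile, and exo attack at internal C4 seemed comfortable on the short methylene-nitrogen tether. It judged that anti attack demanded that the metal slip onto terminal C3, with the gold moving well away from C4. The bicyclic group on C6 seemed to hinder the amide rotation only slightly, though any stabilising contacts in the starting minimum added a little to the estimate. The forecaster reasoned that in the gas phase the positive charge only had to travel from the gold fragment onto the ring cation, which argued for a modest barrier and an early-to-middle saddle point. For the product the forecaster counted a new carbon-oxygen sigma bond, a gold-vinyl sigma bond and amidinium-like resonance across O5, C6 and nitrogen, judged that these repaid the lost alkyne pi bond, still held the protonated nitrogen against them, and settled on moderate exothermicity.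

Now my own reading of the path. Where does the new bond stand? C4-O5 is 1.86 Å at the saddle and 1.48 Å in the product form. For C4-O5 at the saddle point the guess stood at 2.10 Å, 0.24 Å too long. And the gold? Au1-C4 stands at 2.83 Å at the transition state, against 2.37 Å in the reactant form and 3.02 Å in the product form. The guess for Au1-C4 at the saddle, 2.65 Å, came out 0.18 Å too short. Au1-C3 reads 2.11 Å at the transition state, against 2.26 Å in the reactant form and 2.06 Å in the product form. At the transition state the angle Au1-C3-C4 comes to 111°; it is 80° in the reactant form and 125° in the product form. The angle P2-Au1-C3 is 168° at the saddle and 178° in the product form. Now the carbon frame. C3-C4 passes from 1.22 Å through 1.27 Å at the transition state to 1.31 Å. Then the amide. O5-C6 comes to 1.25 Å at the saddle point, against 1.21 Å in the reactant form and 1.28 Å in the product form.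

The energies come next. OrbMol v2 imitates ωB97M-V/def2-TZVPD, and a small network taught at that level on like steps corrected the electronic energies. I go to the numbers for the climb. Gas-phase electronic energy is meant, measured from the starting minimum. I read a barrier that comes to 19.2 kcal/mol. The path was followed from a single starting conformer. The guess for the barrier, 9.0 kcal/mol, lay 10.2 kcal/mol too low. Counted from the start, the final form is 1.8 kcal/mol higher, which leaves 17.4 kcal/mol for the reverse step. The forecast of -15.0 kcal/mol for end minus start proved 16.8 kcal/mol too low.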